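How high is the barrier to turning this amide about its central bond? Start with the drawing: `c1cc([c:3]([NH:6][C:2](=[O:7])[C@@H:4]2[CH2:1]N(C[C@H]2c2ccc(cc2F)F)C(C)(C)C)[cH:8]c1)Cc1ccccc1` The moving part is C2-N6, which joins the carbonyl carbon C2, bearing O7, to N6, which carries H6 and an aryl ring through C3. That ring holds a benzyl group on the carbon beside C3. On its other side C2 is bonded to C4, a member of a saturated nitrogen ring that carries a tert-butyl group on its nitrogen and a fluorinated aryl ring on the carbon beside C4. No bond forms or breaks: this is a rotation around the carbon-nitrogen bond of an N-aryl amide. The side of O7 is held by H6 before the turn and by C3 after the turn. The neural network potential OrbMol v2 produced energies and structures.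

The forecaster, seeing only the drawing, took the start for the unusual cis form of a secondary anilide, with the aryl ring pushed toward the branched carbon C4, and the end for the normal trans amide, and placed the end lower. The benzyl group was judged to turn the aryl ring out of the amide plane, which softened that clash without removing it. After the turn, H6 was thought able to reach the basic ring nitrogen or the nearby aromatic faces, a contact that counted fully in the gas phase and widened the gap beyond the ordinary one for an anilide. For the barrier, the forecaster began from an ordinary secondary amide and trimmed its cost a little, as the aryl group competed for the nitrogen lone pair and the crowded C4 destabilised the planar forms. That figure was then counted from the higher start. At the saddle point, the lone pair was expected to leave the carbonyl and the nitrogen to pyramidalise, which stretched C2-N6.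

Now the calculation. The scale is gas-phase electronic energy, from the first minimum. It finds a 9.5 kcal/mol barrier. The barrier comes from one starting conformer. For the barrier the guess stood at 13.5 kcal/mol, 4.0 kcal/mol too high. The end lies 6.7 kcal/mol below the start. The guess for the end minus the start, -4.5 kcal/mol, came out 2.2 kcal/mol too high. That leaves 16.2 kcal/mol for the reverse step.

Turn next to the geometry. C2-N6 reads 1.45 Å in the transition structure, against 1.38 Å before the turn and 1.38 Å after the turn. For the axis at the saddle point the guess stood at 1.44 Å, 0.01 Å too short. The potential was fitted to ωB97M-V in def2-TZVPD. The torsion angle O7-C2-N6-H6 is about 5° before the turn, 71° at the saddle point and about 165° after the turn. The torsion O7-C2-N6-C3 moves from about 160° through -59° in the transition state to about 15°. At the transition state both groups on N6 lean toward O7, one on each face of the carbonyl plane. Before the turn the angle sum at N6 is 355°, at the saddle point about 340°, after the turn 354°. Before the turn C2-C4 is 1.52 Å, at the saddle point 1.51 Å, after the turn 1.53 Å. The torsion C1-C4-C2-O7 runs from about -130° before the turn to 121° at the saddle point and to about 120° after the turn. The group joined through C4-C2 turns as well. The departure from flat about N6-C3 goes from about 85° before the turn to about 25° in the transition structure and to about 60° after the turn. The group joined through N6-C3 turns as well. Only one of the two paths over the top was followed.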